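`Br[C:9]([CH:5]=[CH2:8])=[CH2:4].N#CCOC(=O)[CH:7]=[CH2:3]`

Six carbon atoms, C8, C5, C9, C4, C7 and C3, make up the ring of reacting atoms at the saddle point of this step. Four of them belong to the diene `C=CC(=C)Br`, written with labels as `Br[C:9]([CH:5]=[CH2:8])=[CH2:4]`. Bromine stands on C9, one of the two inner carbons, and C8 and C4 are the methylene ends. The remaining two, C7 and C3, are the alkene carbons of the acrylate `[CH2:3]=[CH:7]C(=O)OCC#N`, in which C7 bears the ester group with its cyanomethyl residue and C3 is a methylene end.

The drawn structures fix the bookkeeping. C8-C3 forms and C4-C7 forms. C8-C5, C9-C4 and C3-C7 each drop to a single bond, while C5-C9 rises to a double bond. The product `N#CCOC(=O)[C@@H:7]1[CH2:3][CH2:8][CH:5]=[C:9](Br)[CH2:4]1` is a cyclohexene with bromine on the ring double bond and the ester group on the stereocentre C7, which is joined to C4. The saddle point located for this addition is endo, with the diene s-cis.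

The saddle point and the minima on both sides were optimised at B3LYP-D3(BJ)/def2-SVP, and every other level enters as a single point on those geometries. How high is the barrier at the level of the geometries? What does each of the other levels give for it, and for the reaction energy? As a convention, what follows is electronic energy at B3LYP-D3(BJ)/def2-SVP in the gas phase wherever nothing else is named, with each barrier counted from the separated molecules.

The optimisation level itself yields a barrier of 8.2 kcal/mol in electronic energy above the separated molecules at B3LYP-D3(BJ)/def2-SVP in the gas phase. The next entry is a barrier of 19.7 kcal/mol in electronic energy above the separated molecules at B3LYP/def2-SVP//B3LYP-D3(BJ)/def2-SVP in the gas phase. The first of the two ωB97X-D levels supplies a barrier of 12.8 kcal/mol in electronic energy above the separated molecules at ωB97X-D/def2-SVP//B3LYP-D3(BJ)/def2-SVP in the gas phase. Its companion returns a barrier of 16.8 kcal/mol in electronic energy above the separated molecules at ωB97X-D/def2-TZVP//B3LYP-D3(BJ)/def2-SVP in the gas phase. The remaining level has a barrier of 15.9 kcal/mol in electronic energy above the separated molecules at ωB97M-V/def2-TZVP//B3LYP-D3(BJ)/def2-SVP in the gas phase.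

The reaction energies are taken in the same order. The step has a -47.9 kcal/mol reaction energy in electronic energy between the separate, relaxed molecules of the two sides at B3LYP-D3(BJ)/def2-SVP in the gas phase. Next comes a -40.2 kcal/mol reaction energy in electronic energy between the separate, relaxed molecules of the two sides at B3LYP/def2-SVP//B3LYP-D3(BJ)/def2-SVP in the gas phase. Then stands a -55.7 kcal/mol reaction energy in electronic energy between the separate, relaxed molecules of the two sides at ωB97X-D/def2-SVP//B3LYP-D3(BJ)/def2-SVP in the gas phase. The fourth value is a -48.1 kcal/mol reaction energy in electronic energy between the separate, relaxed molecules of the two sides at ωB97X-D/def2-TZVP//B3LYP-D3(BJ)/def2-SVP in the gas phase. The series closes with a -48.1 kcal/mol reaction energy in electronic energy between the separate, relaxed molecules of the two sides at ωB97M-V/def2-TZVP//B3LYP-D3(BJ)/def2-SVP in the gas phase.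

How does each barrier stand against that of the optimisation level? Going from B3LYP-D3(BJ)/def2-SVP to B3LYP/def2-SVP//B3LYP-D3(BJ)/def2-SVP, in electronic energy in the gas phase, raises the barrier, counted from the separated molecules, by 11.5 kcal/mol. Going from B3LYP-D3(BJ)/def2-SVP to ωB97X-D/def2-SVP//B3LYP-D3(BJ)/def2-SVP, in electronic energy in the gas phase, raises the barrier, counted from the separated molecules, by 4.6 kcal/mol. Going from B3LYP-D3(BJ)/def2-SVP to ωB97X-D/def2-TZVP//B3LYP-D3(BJ)/def2-SVP, in electronic energy in the gas phase, raises the barrier, counted from the separated molecules, by 8.6 kcal/mol. Going from B3LYP-D3(BJ)/def2-SVP to ωB97M-V/def2-TZVP//B3LYP-D3(BJ)/def2-SVP, in electronic energy in the gas phase, raises the barrier, counted from the separated molecules, by 7.7 kcal/mol.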